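`CC(=O)[N-:6][N+:8](C)=[CH2:9].CO[CH:7]=[CH2:5]>>CO[C@H:7]1[N:6](C(C)=O)[N:8](C)[CH2:9][CH2:5]1`

`CC(=O)[N-:6][N+:8](C)=[CH2:9].N#CC[CH:7]=[CH2:5]>>CC(=O)[N:6]1[N:8](C)[CH2:9][CH2:5][C@H:7]1CC#N`

The pair shown is made of two reactions of a single class: each time, from left to right as drawn, a 1,3-dipolar cycloaddition of an azomethine imine to an alkene.

The single change between the two reactions is the group on C7: a methoxy group in the methoxy member, a cyanomethyl group in the cyanomethyl member. Each left-hand side holds two molecules, an azomethine imine and an alkene. In the azomethine imine, N8 carries a methyl group and a positive charge and has a double bond to the methylene end, C9. N8 is bonded to N6, which carries an acetyl group and a negative charge. The alkene has its double bond between C5, a methylene end, and C7.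

Each right-hand side holds one neutral molecule with a five-membered ring, running N6, N8, C9, C5, C7 and back to N6. The new bonds in both members are C9-C5 and N6-C7. C9-N8 drops to a single bond, and C5-C7 drops to a single bond.

The changed group sits on C7, an atom whose bonds change, on both sides. In the methoxy member, its oxygen is bonded directly to C7. In the cyanomethyl member, a methylene carbon is bonded to C7, and the cyano group stands on that carbon, one atom further off.

The same structures, those optimised at B3LYP-D3(BJ)/def2-SVP, are used at both levels; gas phase and electronic energy are common to the four reaction energies; a reaction energy is, for both members, the difference between the separate, relaxed molecules of the two sides, left-hand side subtracted from right-hand side; a difference of 1.0 kcal/mol or less is too close to call; above that, the lower reaction energy is the more negative or less positive one.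

At B3LYP/def2-SVP the methoxy member shows a reaction energy of -41.3 kcal/mol, the cyanomethyl member one of -42.4 kcal/mol, so that the cyanomethyl member lies 1.1 kcal/mol lower.

The methoxy member's reaction energy at B3LYP-D3(BJ)/def2-SVP amounts to -49.2 kcal/mol, the cyanomethyl member's to -50.6 kcal/mol; the two differ by 1.4 kcal/mol, with the cyanomethyl member the lower.

The cyanomethyl member's reaction energy less the methoxy member's equals the energy of an exchange on paper, in which the cyanomethyl member's reaction runs forwards and the methoxy member's backwards.

Putting B3LYP-D3(BJ)/def2-SVP in place of B3LYP/def2-SVP shifts the methoxy member's reaction energy by -7.9 kcal/mol and the cyanomethyl member's by -8.2 kcal/mol; with its sign, the difference is -1.1 kcal/mol before and -1.4 kcal/mol after the change, 0.3 kcal/mol apart.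

In this class, where 288 pairs of 303 reactions are counted, this change of level shifts a reaction energy by 8.4 kcal/mol and the difference within a pair by 0.7 kcal/mol, median sizes; in eight pairs out of ten the difference changes by at most 1.4 kcal/mol; ranking is possible at B3LYP/def2-SVP for 199 pairs: at B3LYP-D3(BJ)/def2-SVP the ranking comes out the same in 174, opposite in 2, too close to call in 23; the pairs counted for the class include this pair.

For a pair of the class that was not counted, estimate the difference at B3LYP-D3(BJ)/def2-SVP by the one at B3LYP/def2-SVP; eight times out of ten the two lie within 1.4 kcal/mol; of the 199 ranked pairs the ranking survives in 174; one reaction energy alone shifts by 8.4 kcal/mol in the median, at least double the 0.7 kcal/mol of a difference; whether either level is right in itself, these counts do not say.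

This pair: a change of 0.3 kcal/mol in the difference, within the 1.4 kcal/mol that covers eight pairs in ten; and the cyanomethyl member keeps the lower reaction energy from B3LYP/def2-SVP to B3LYP-D3(BJ)/def2-SVP.

How often such an estimate holds was counted on some computed cases of the class; for further cases it may hold less often.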